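`C=C/[CH:5]=[CH:4]\[CH:3]=[CH:9]/[CH2:2]F>>C=C[CH2:5]/[CH:4]=[CH:3]\[CH:9]=[CH:2]\F`

`C=C/[CH:5]=[CH:4]\[CH:3]=[CH:9]/[CH2:2]C(F)(F)F>>C=C[CH2:5]/[CH:4]=[CH:3]\[CH:9]=[CH:2]\C(F)(F)F`

Taken from left to right as drawn, the one reaction is a [1,5]-sigmatropic hydrogen shift and so is the other.

The fluoro member and the trifluoromethyl member are built on the same open chain of seven carbon atoms, and the same named atoms take part in both. On the left-hand side of each, a vinyl group stands on C5, and the other end of the chain is a saturated carbon, C2, carrying H2, a second hydrogen and the varied group. On the right-hand side of each stands an isomer in which C5 is the saturated carbon, holding the former H2 and the vinyl group, and C2 is a doubly bonded carbon with one hydrogen and the varied group.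

H2-C5 forms as a new bond, and H2-C2 breaks. C2-C9 rises to a double bond, and so does C3-C4. C9-C3 drops to a single bond, and so does C4-C5.

The one group changed stands on C2: the fluoro member has a fluorine atom there, and the trifluoromethyl member has a trifluoromethyl group, bonded through its carbon. On both sides of each reaction the group sits directly on C2, an atom whose bonds change. C9, C3 and C4 lie between C2 and C5.

Neither the kind of energy nor the level changes: each number is an electronic reaction energy at B3LYP-D3(BJ)/def2-SVP; for both members the reaction energy is taken between the reactant and the product, each at its lowest located minimum, right-hand side less left-hand side; two reaction energies within 1.0 kcal/mol of each other are too close to call; otherwise the more negative one is named as the lower; the four numbers rest on the structures optimised in the gas phase.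

The fluoro member has a reaction energy of 3.5 kcal/mol in the gas phase, the trifluoromethyl member one of 7.8 kcal/mol; the two differ by 4.3 kcal/mol, with the fluoro member the lower.

The fluoro member's reaction energy in a conductor-like polarizable continuum model of toluene amounts to 3.9 kcal/mol, the trifluoromethyl member's to 8.0 kcal/mol: a difference of 4.1 kcal/mol, and the fluoro member lies lower.

On paper, the trifluoromethyl member's reaction forwards and the fluoro member's backwards add up to an exchange, whose energy is the trifluoromethyl member's reaction energy less the fluoro member's.

Putting the conductor-like model of toluene in place of the gas phase shifts the fluoro member's reaction energy by +0.4 kcal/mol and the trifluoromethyl member's by +0.2 kcal/mol: the difference goes from +4.3 kcal/mol to +4.1 kcal/mol, a change of 0.2 kcal/mol.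

For 146 pairs from 105 reactions of the class, a pair's difference changes by a median of 0.2 kcal/mol, against 0.2 kcal/mol for a reaction energy alone, both as sizes; in eight pairs out of ten the change is 0.4 kcal/mol or less; a lower member is named in the gas phase in 81 pairs; in the conductor-like model of toluene that member stays lower in 71, gives way in none, and the call is too close in 10; this pair is part of that count.

If a further pair from the class is to be judged, the difference in the gas phase is kept as the estimate in the conductor-like model of toluene, with 0.4 kcal/mol either way covering eight cases out of ten; the lower member stays the lower in 71 of 81 pairs that can be ranked; for a single reaction energy the median shift, 0.2 kcal/mol, is not above the 0.2 kcal/mol by which a difference changes; the accuracy of the continuum model is not what these counts test.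

In this pair the difference changes by 0.2 kcal/mol, within the rule's 0.4 kcal/mol; in the gas phase as in the conductor-like model of toluene, the lower reaction energy belongs to the fluoro member.

How often such an estimate holds was counted on some computed cases of the class; for further cases it may hold less often.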